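The forecaster could see the drawn structures, the bonds that change, the level of theory and the medium. It could see no number from the calculation: no length, no energy, no bond order. What, then, can be trusted before any number arrives? Only the drawing, and the drawing is this: `Cl/[CH:7]=[CH:9]/[CH:4]=[O:5].C1C[CH:2]=[CH:1]O1>>Cl[C@H:7]1[CH:9]=[CH:4][O:5][C@H:1]2OCC[C@@H:2]12`.

As drawn, from left to right, this step is a hetero-Diels-Alder reaction of a heterodiene with an alkene. Partner A is `[O:5]=[CH:4]/[CH:9]=[CH:7]/Cl`, which bears C4, O5, C7 and C9, and partner B is `[CH:2]1=[CH:1]OCC1`, which bears C1 and C2.

What does the drawing settle? Chlorine sits on C7, and C4 carries the double bond to O5. C1 is joined to the oxygen of the five-membered ring of partner B, and C2 is its neighbour across the double bond. Two bonds form, C7-C2 and O5-C1, and they close a new ring of six atoms through C7, C9, C4, O5, C1 and C2. C9-C4 rises to a double bond, while C7-C9, C4-O5 and C2-C1 each drop to a single bond. All of that needs no calculation. The drawing leaves open what the saddle point looks like and how high it lies.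

The forecaster reasoned that the chlorine on C7 would make partner A the electron-poor side. It thought that the ring oxygen of partner B would push density onto C2 and leave C1 able to bear positive character. The forecaster inferred that C2 should attack C7 and that O5 should close onto C1. It expected C7-C2 to be well advanced at the transition state. The forecaster expected O5-C1 to stay long, since positive character at C1 should need little bonding to be stabilised. It concluded that the transition state should lie early because one bond would be far from formed and the other only partly formed. The forecaster judged that the electronic cost of activation should remain significant from the complex of the two partners. It guessed a single figure for that climb.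

How long is C7-C2 at the saddle point? The optimised structure has C7-C2 at 2.02 Å at the transition state. The forecast of 2.05 Å for C7-C2 was 0.03 Å too long, which counts as a hit.

And the other new bond? Here the calculation places O5-C1 at 2.31 Å. The forecast of 2.70 Å for O5-C1 was 0.39 Å too long.

A length means little without its end point. At the other end stand C7-C2 at 1.53 Å at the product end of the path and O5-C1 at 1.44 Å.

A second measure is needed. By bond order is meant the Wiberg bond order in the IAO basis, by charge the IAO charge, at B3LYP-D3(BJ)/def2-SVP. How far have the two new bonds come by that measure? The saddle point carries C7-C2 with a bond order of 0.49 at the transition state and O5-C1 with a bond order of 0.19. Within partner A stand C9-C4 with a bond order of 1.35, C7-C9 with a bond order of 1.35 and C4-O5 with a bond order of 1.54. Partner B holds C2-C1 with a bond order of 1.35. What do the two new bonds come to as a share of their whole change? C7-C2 has covered 49% of the way to its product bond order, and O5-C1 has covered 21% of the way to its product bond order. The two forming bonds have made 35% of their change in bond order on average. The blind forecast that the transition state would be early holds: this is an early transition state.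

What actually moves at this point? The structure has a single imaginary frequency of 503i cm-1. C7-C2 makes up 83% of the stretching of the two forming bonds in the imaginary mode, and O5-C1 makes up 17% of the stretching of the two forming bonds in the imaginary mode.

Which frontier orbitals lie closer across the two partners? The gap from the HOMO of partner A to the LUMO of partner B at B3LYP-D3(BJ)/def2-SVP, 8.1 eV, is larger than the gap from the HOMO of partner B to the LUMO of partner A at B3LYP-D3(BJ)/def2-SVP, 3.5 eV.

Now the cost. The setting, unless another is named: free energy (harmonic, 1 M), ωB97M-V/def2-TZVP//B3LYP-D3(BJ)/def2-SVP, the gas phase, with a barrier measured from the complex of the two partners. What must each molecule pay to reach its shape at the saddle point? Partner A asks 18.3 kcal/mol of electronic energy to distort partner A into its transition-state shape at B3LYP-D3(BJ)/def2-SVP in the gas phase. Partner B asks 9.0 kcal/mol of electronic energy to distort partner B into its transition-state shape at B3LYP-D3(BJ)/def2-SVP in the gas phase. What comes back once the two are in contact? Their meeting brings an electronic interaction energy of -17.6 kcal/mol between the two distorted partners at the transition state at B3LYP-D3(BJ)/def2-SVP in the gas phase. Do these three figures close on a barrier? The 18.3 kcal/mol of electronic energy to distort partner A, the 9.0 kcal/mol of electronic energy to distort partner B and the electronic interaction energy of -17.6 kcal/mol between them add up to the barrier of 9.7 kcal/mol in electronic energy above the separated molecules at B3LYP-D3(BJ)/def2-SVP in the gas phase.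

And where does the path end? The step comes out with a reaction energy that comes to -23.5 kcal/mol between the minima at the two ends of the path, in free energy (harmonic, 1 M) at ωB97M-V/def2-TZVP//B3LYP-D3(BJ)/def2-SVP in the gas phase.

One question remains: how high is the climb in free energy from the complex? The calculation arrives at a barrier that comes to 25.5 kcal/mol above the complex of the two partners, in free energy (harmonic, 1 M) at ωB97M-V/def2-TZVP//B3LYP-D3(BJ)/def2-SVP in the gas phase. The blind forecast of 23.0 kcal/mol for the barrier in free energy (harmonic, 1 M) above the complex of the two partners at ωB97M-V/def2-TZVP//B3LYP-D3(BJ)/def2-SVP in the gas phase was 2.5 kcal/mol too low.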